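The forecaster thought first of the alkene carbon that bears both a methyl group and a methylsulfonyl group. The step as drawn is `COC(=O)C[N+:9](=[CH2:3])[O-:7].CS(=O)(=O)[C:2](C)=[CH2:6]>>COC(=O)C[N:9]1[CH2:3][CH2:6][C@@:2](C)(S(C)(=O)=O)[O:7]1`. As drawn, from left to right, this step is a 1,3-dipolar cycloaddition of a nitrone to an alkene. Partner A is `[CH2:3]=[N+:9]([O-:7])CC(=O)OC`, which bears C3, O7 and N9, and partner B is `[CH2:6]=[C:2](C)S(C)(=O)=O`, which bears C2 and C6.

Partner A is built around three atoms. C3 is a methylene end joined by a double bond to N9, N9 carries the positive charge and a methylene that leads to the methyl ester, and O7 sits on N9 with the negative charge. Partner B has a double bond between C2 and C6. C6 is a methylene end, and C2 bears the methyl group and the methylsulfonyl group. Two bonds form in this step, C3-C6 and O7-C2. C3-N9 drops to a single bond, and C6-C2 drops to a single bond. The product is a ring of five atoms that runs N9, C3, C6, C2, O7 and back to N9. The path in question is the exo one, with the methylsulfonyl group as the reference group.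

The forecaster reasoned that C2 would become a quaternary centre and that a bond to it would be costly and slow to develop. The forecaster expected the terminal C6 to be the natural site for C3. The forecaster expected C3-C6 to run ahead of O7-C2 and to be the shorter of the two at the transition state. For the height of the climb, the methylsulfonyl group should lower the acceptor orbital of the alkene. The forecaster reasoned that this orbital would suit the nitrone as donor and keep the barrier in check. The forecaster argued that the binding within the complex of the two partners would have to be given up, and that this would add to the barrier. The forecaster pictured both forming bonds still longer than their final lengths, with the pi systems already disturbed. It concluded that the transition state would be central.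

Now to the calculation. Here the path has a single stage. How long is the new carbon-carbon bond at the saddle point? The optimised structure has C3-C6 at 2.13 Å at the transition state. The forecast of 2.12 Å for C3-C6 came out 0.01 Å too short, which counts as a hit. For comparison, the path ends with C3-C6 at 1.53 Å at the product end of the path.

The carbon-oxygen bond is the next question. The saddle point has O7-C2 at 2.18 Å at the transition state. The forecast of 2.40 Å for O7-C2 came out 0.22 Å too long. In the product ring one finds O7-C2 at 1.41 Å at the product end of the path.

Lengths tell part of the story, and bond orders tell the rest. Bond orders are Wiberg bond orders in the IAO basis and charges are IAO charges, at B3LYP-D3(BJ)/def2-SVP. The two new bonds come in with C3-C6 with a bond order of 0.43 at the transition state and O7-C2 with a bond order of 0.30. Among the bonds already present in the partners, the same structure has C3-N9 with a bond order of 1.36, C6-C2 with a bond order of 1.50 and N9-O7 with a bond order of 1.21. How far along the way does that put the new bonds? C3-C6 has covered 42% of the way to its product bond order, and O7-C2 has covered 30% of the way to its product bond order. On average the two forming bonds stand at 36% of their change in bond order. The blind forecast that the transition state would be central does not hold: the saddle point is early.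

Next come the orbitals of the separate partners. Partner A has the HOMO of partner A at -6.3 eV at B3LYP-D3(BJ)/def2-SVP and the LUMO of partner A at -0.9 eV at B3LYP-D3(BJ)/def2-SVP. Partner B has the HOMO of partner B at -7.7 eV at B3LYP-D3(BJ)/def2-SVP and the LUMO of partner B at -1.0 eV at B3LYP-D3(BJ)/def2-SVP. Pairing them across the two molecules, the gap from the HOMO of partner B to the LUMO of partner A at B3LYP-D3(BJ)/def2-SVP, 6.8 eV, is larger than the gap from the HOMO of partner A to the LUMO of partner B at B3LYP-D3(BJ)/def2-SVP, 5.3 eV.

Then the energies. Energies are given in electronic energy at ωB97M-V/def2-TZVP//B3LYP-D3(BJ)/def2-SVP in the gas phase and a barrier is counted from the complex of the two partners, unless something else is named. Each partner pays a price to take on its saddle-point shape, and the electronic distortion energy of partner B at B3LYP-D3(BJ)/def2-SVP in the gas phase, 11.5 kcal/mol, is smaller than that of partner A, 14.8 kcal/mol. Against that price stands an electronic interaction energy of -28.1 kcal/mol between the two distorted partners at the transition state at B3LYP-D3(BJ)/def2-SVP in the gas phase. Over the whole step, the calculation gives a -32.9 kcal/mol reaction energy in electronic energy between the minima at the two ends of the path at ωB97M-V/def2-TZVP//B3LYP-D3(BJ)/def2-SVP in the gas phase. How high is the climb on the way there? It comes out as a barrier of 14.5 kcal/mol in electronic energy above the complex of the two partners at ωB97M-V/def2-TZVP//B3LYP-D3(BJ)/def2-SVP in the gas phase. The blind forecast of 16.0 kcal/mol for the barrier in electronic energy above the complex of the two partners at ωB97M-V/def2-TZVP//B3LYP-D3(BJ)/def2-SVP in the gas phase came out 1.5 kcal/mol too high, which counts as a hit.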